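`[H]/N=[CH:6]/[C:5](N)=O.C[C:9](N)=[O:4]`

On seeing the two molecules, the forecaster pictured a carbonyl group pushing its way into a carbon-carbon single bond. The drawn structures say what has to happen. C5-C6 breaks, C9-C6 forms, O4-C5 forms, and the four atoms C5, C6, C9 and O4 exchange partners.

Who brings which atom? Partner A is `[H]/N=[CH:6]/[C:5](N)=O`, which bears C5 and C6, and partner B is `C[C:9](N)=[O:4]`, which bears O4 and C9. The whole step reads `[H]/N=[CH:6]/[C:5](N)=O.C[C:9](N)=[O:4]>>[H]/N=[CH:6]/[C:9](C)(N)[O:4][C:5](N)=O`, and the product is `[H]/N=C/C(C)(N)OC(N)=O`.

What did the forecaster make of the barrier? The forecaster reasoned that four atoms trading partners in one cycle, with no metal to help, should be among the hardest thermal processes. It reasoned that the orbitals of the breaking sigma bond and of the carbonyl pi bond would overlap poorly in such an arrangement. The imine carbon was expected to be a poor nucleophile. The forecaster argued that the carbonyl carbon of an amide should be a weak electrophile, since its nitrogen lone pair would feed into the carbonyl group. The forecaster concluded that the climb would be very high.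

What of the geometry? The forecaster expected the carbon-carbon bond under attack to be clearly stretched at the top of the path, and expected the new carbon-carbon contact to be still long there. It reasoned that the product should be neither much above nor much below the starting molecules, since nothing in it would make up for what is given up. With making and breaking thought to be about midway, the forecaster inferred that the saddle point should lie in the middle of the path.

Now to the optimised saddle point, whose reacting atoms form a ring of four atoms. It carries a single imaginary frequency of 725i cm-1, and the path has a single stage.

How long is the breaking bond? The path starts with C5-C6 measuring 1.51 Å at the reactant end of the path, and the saddle point has C5-C6 measuring 1.95 Å at the transition state. On this distance, the forecast of 2.00 Å for C5-C6 came out 0.05 Å too long, which counts as a hit.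

How close has C6 come to C9? The same structure shows C9-C6 measuring 2.22 Å, against C9-C6 measuring 1.53 Å at the product end of the path. The blind forecast of 2.10 Å for C9-C6 at the transition state came out 0.12 Å too short, which counts as a hit.

The third contact is the one between oxygen and the acyl carbon. The calculation finds O4-C5 measuring 1.51 Å, and O4-C5 measuring 1.36 Å at the product end of the path.

How far has each bond come? A convention is needed here: by bond order is meant the Wiberg bond order in the IAO basis, by charge the IAO charge, at B3LYP-D3(BJ)/def2-SVP. Counted that way, O4-C5 has covered 69% of the way to its product bond order at the transition state, while C5-C6 has covered 53% of the way to its product bond order. For the remaining bond, C9-C6 has covered 25% of the way to its product bond order. In terms of sequence, along the path O4-C5 changes before C9-C6.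

Which way does charge move between the two molecules? The gap from the HOMO of partner B to the LUMO of partner A at B3LYP-D3(BJ)/def2-SVP, 5.1 eV, is smaller than the gap from the HOMO of partner A to the LUMO of partner B at B3LYP-D3(BJ)/def2-SVP, 7.8 eV. At the saddle point partner A has taken up 0.26 e of charge at the transition state.

Where on the path does the saddle point then stand? Averaged, the three forming and breaking bonds have made 49% of their change in bond order on average at the transition state. Regarding its position, the blind forecast that the transition state would be central holds: the saddle point is central.

How high is the climb? For the energies, barriers are counted from the separated molecules; unless something else is named they are given in electronic energy, in the gas phase, at ωB97M-V/def2-TZVP//B3LYP-D3(BJ)/def2-SVP. The geometry level itself yields a 67.7 kcal/mol barrier in electronic energy above the separated molecules at B3LYP-D3(BJ)/def2-SVP in the gas phase. A second functional returns a 70.3 kcal/mol barrier in electronic energy above the separated molecules at M06-2X/def2-TZVP//B3LYP-D3(BJ)/def2-SVP in the gas phase. The reference value is a 70.7 kcal/mol barrier in electronic energy above the separated molecules at ωB97M-V/def2-TZVP//B3LYP-D3(BJ)/def2-SVP in the gas phase. Set against that number, the blind forecast of 65.0 kcal/mol for the barrier in electronic energy above the separated molecules at ωB97M-V/def2-TZVP//B3LYP-D3(BJ)/def2-SVP in the gas phase came out 5.7 kcal/mol too low.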